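`N[C:3](=O)[CH2:8][C:1]#[N:2]`

Four atoms make up the ring in which everything happens here: C3, C8, C1 and N2. In the starting material `N[C:3](=O)[CH2:8][C:1]#[N:2]` three of the ring's sides are already bonds. The amide carbon C3 is bonded to the methylene carbon C8, C8 carries the cyano carbon C1, and C1 is triply bonded to N2. The fourth side, from N2 back to C3, is open. In the product `N[C:3](=O)[N:2]=[C:1]=[CH2:8]` the carbamoyl group sits on nitrogen.

Reading the two drawings side by side gives the list of changes. C3-N2 forms. C3-C8 breaks. C8-C1 rises to a double bond, and N2-C1 drops to a double bond, so the cyano group and its methylene neighbour end up as a chain of two double bonds with a methylene end. The amino group and the oxygen on C3 are the same in both drawings; they travel along with C3.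

So the carbamoyl group moves from one end of a three-atom chain to the other. That leaves several things open. How high is the climb? Where along the way does the top lie? At the top, how long are the bond that C3 gives up and the bond that it takes on? And do these two bonds change hand in hand, or one after the other?

Two conventions are needed for the walk along the path. On energies, what follows is electronic energy at B3LYP-D3(BJ)/def2-SVP in the gas phase wherever nothing else is named, with each barrier counted from the minimum at the reactant end of the path. On the state of a bond, by bond order is meant the Wiberg bond order in the IAO basis.

The place to look is the top of the path, and there the two distances from C3, one to C8 and one to N2. In the optimised path, 53% into the stretch of the path in which the bonds change, the electronic energy at B3LYP-D3(BJ)/def2-SVP in the gas phase stands at 81.6 kcal/mol above the minimum at the reactant end of the path; C3-N2 is 2.08 Å long (bond order 0.23), C3-C8 is 2.36 Å long (0.20). The height of this point is the barrier of the step, for which the calculation gives an 81.6 kcal/mol barrier in electronic energy above the minimum at the reactant end of the path at B3LYP-D3(BJ)/def2-SVP in the gas phase. A single-point energy on the same geometries comes out as an 84.5 kcal/mol barrier in electronic energy above the minimum at the reactant end of the path at ωB97M-V/def2-TZVP//B3LYP-D3(BJ)/def2-SVP in the gas phase.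

The two bond orders at the top bring up the question of sequence, and it has to be answered for the whole path and both bonds of C3. As for that sequence, along the path C3-N2 lags behind C3-C8.

What remains is the far end of the stretch. The things to check there are the distance between C3 and its new partner N2, the gap between C3 and C8, and the energy that goes with this arrangement. In the computed path, 98% into the stretch of the path in which the bonds change, the electronic energy at B3LYP-D3(BJ)/def2-SVP in the gas phase stands at 40.9 kcal/mol above the minimum at the reactant end of the path; C3-N2 is 1.51 Å long (bond order 0.84), C3-C8 is 2.80 Å long (0.04).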